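`C=C[C:3]#[N+:9][O-:2].COC(=O)[C:7](Cl)=[CH2:4]`

Which bonds have to be made and broken among C3, N9, O2, C7 and C4 in `C=C[C:3]#[N+:9][O-:2].COC(=O)[C:7](Cl)=[CH2:4]>>C=C[C:3]1=[N:9][O:2][CH2:4][C@:7]1(Cl)C(=O)OC`?

As drawn, from left to right, this step is a 1,3-dipolar cycloaddition of a nitrile oxide to an alkene.

Which molecules meet? The nitrile oxide `C=C[C:3]#[N+:9][O-:2]` offers a chain of three atoms: C3 is joined by a triple bond to N9, and N9 by a single bond to O2. N9 carries the formal positive charge and O2 the formal negative charge. A vinyl group stands on C3, and its double bond appears unchanged on both sides of the reaction. The alkene `[CH2:4]=[C:7](Cl)C(=O)OC` has its double bond between C7 and C4. C4 is a methylene end with two hydrogens. C7 bears a chlorine atom and a methyl ester group, attached through the carbonyl carbon of the ester.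

Which atoms are joined? C3-C7 forms, between the nitrile oxide's carbon and the alkene carbon with the chlorine and the ester. O2-C4 forms, between the oxygen end and the methylene end. Two bonds form, and the drawings show no bond that breaks.

Which bonds keep their atoms and change in the drawings? C3-N9 drops from a triple to a double bond. C7-C4 drops to a single bond. N9 and O2 are joined by a single line in both drawings, and their formal charges are absent from the product.

What do the reacting atoms form at the saddle point? They form a ring of five atoms.

What is new in the product `C=C[C:3]1=[N:9][O:2][CH2:4][C@:7]1(Cl)C(=O)OC`? It contains a five-membered ring of C3, N9, O2, C4 and C7, and C7 now bears four groups in a drawn configuration: chlorine, the ester, C3 and C4.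

B3LYP-D3(BJ)/def2-SVP, gas phase, for energies, geometries and harmonic frequencies alike; in this class two molecules meet at the saddle point, and both barriers count from the separated molecules. Vibrations keep half a quantum each even at absolute zero: the zero-point energy; its change on the way to the saddle point goes into the barrier. In electronic energy 8.3 kcal/mol, with zero-point energy 9.1 kcal/mol: this reaction's correction comes to +0.8 kcal/mol. 1,460 reactions of the class are counted: their median correction is +0.8 kcal/mol, and four of five run from +0.2 kcal/mol to +1.2 kcal/mol. Adding 0.8 kcal/mol to the electronic barrier of each of these reactions gave the one with zero-point energy to within 0.6 kcal/mol in at least four cases in five: the margin to keep. For this reaction the sum is 9.1 kcal/mol, the computed barrier 9.1 kcal/mol: a gap of 0.0 kcal/mol, inside the margin.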